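`COC(=O)c1ccc(/[N:3]=[C:1](\C)[N-:4][N+:5]#[C:9]C)cc1`

You need one new bond here, C9-N3, and you can read it straight off the reaction as drawn: `COC(=O)c1ccc(/[N:3]=[C:1](\C)[N-:4][N+:5]#[C:9]C)cc1>>COC(=O)c1ccc(-[n:3]2[c:9](C)[n:5][n:4][c:1]2C)cc1`. As drawn, from left to right, this step is a ring closure of an N-imidoyl nitrile imine to a 4H-1,2,4-triazole. Which bond has to break? None does: search the two sides for a pair of atoms that is joined on the left and parted on the right, and you find no such pair. What does the left side hold? It is an open chain with a negative formal charge on N4 and a positive formal charge on N5. N5 is joined to N4 and, by a triple bond, to C9, and C9 carries a methyl group. C1 is joined to N4 by a single bond and to N3 by a double bond, and it carries a methyl group of its own. N3 carries a benzene ring, with the ester group at the para position of that ring. And the right side? This molecule has no formal charges, and it holds a five-membered ring of three nitrogens and two carbons. Write that ring with localised double bonds, and what has become of the bonds in the chain? C1-N3 drops to a single bond. N4-C1 rises to a double bond. C9-N5, a triple bond on the left, is a double bond on the right. Where does the new bond leave the reacting atoms? N3 has three neighbours: C1, C9 and a carbon of the benzene ring. C9 has N3, N5 and the carbon of its methyl group. All energies are electronic energies in the gas phase; each reaction energy is taken between the reactant and the product, each at its lowest located minimum; one set of geometries, optimised at B3LYP-D3(BJ)/def2-SVP, serves both levels. At B3LYP-D3(BJ)/def2-SVP this step's reaction energy is -49.6 kcal/mol; at B3LYP-D3(BJ)/def2-TZVP it is -48.5 kcal/mol; that is a shift of +1.1 kcal/mol. Within the class, over 33 counted steps, the shift has a median of +1.2 kcal/mol, eight of ten from +1.0 kcal/mol to +2.2 kcal/mol; this step, one of those counted, lies inside that span. With a further step of this class in hand, the class's rule gives its reaction energy at B3LYP-D3(BJ)/def2-TZVP as the one at B3LYP-D3(BJ)/def2-SVP plus 1.2 kcal/mol, usually to within 1.0 kcal/mol, that span's farthest reach from its median; it is the shift's spread that the margin measures: how near either level comes to the true value is another matter. This step by the rule: -49.6 kcal/mol plus 1.2 kcal/mol comes to -48.4 kcal/mol, against -48.5 kcal/mol at B3LYP-D3(BJ)/def2-TZVP; the difference, 0.1 kcal/mol, is inside the margin.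

How often such an estimate holds was counted on some computed cases of the class; for further cases it may hold less often.

B3LYP-D3(BJ)/def2-TZVP puts this step's reaction energy too high: on the same geometries ωB97M-V/def2-TZVP gives -57.1 kcal/mol.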